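All the forecaster had to go on were the drawn structures, the list of bonds that change, and the question. No energy, no distance and no bond order was in view. The reactant is `[H]/N=[C:4](C)/[CH:1]=[CH:3]\[O:6]C`. The imine carbon C4 carries a methyl group and the vinyl carbon C1. C1 is double-bonded to C3, and C3 carries the methoxy oxygen O6. The products are `[H]/N=[C:4](\C)[O:6]C` and `[CH:3]#[CH:1]`. Between the two drawings C4-O6 forms, C4-C1 breaks and C3-O6 breaks. The two carbons C1 and C3 are left as a two-carbon molecule with a triple bond. At the transition state the reacting atoms C4, C1, C3 and O6 form a ring of four atoms.

From these drawings the forecaster reasoned that two strong bonds to unsaturated carbons would have to be given up. It thought that orbital overlap in so small a ring would be poor. The forecaster argued that four-centre eliminations giving alkynes should have very high barriers, and that this one should be no exception. For the geometry, the forecaster pictured the oxygen lone pair attacking the imine carbon while the bond from oxygen to C3 stretched. Since oxygen is the atom being handed over, it expected C3-O6 to be substantially elongated at the saddle point. It expected C4-C1 to be stretched as well, though somewhat less. The forecaster assumed an energy cost for the reaction overall. With both breaking bonds strongly stretched, it concluded that the transition state should be late.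

The saddle point and the energies are the RGD1 data set's: electronic energies at B3LYP-D3/TZVP in the gas phase, each side as the set optimised it, each molecule on its own. The set assigned the saddle point to this reaction with a trained classifier and reports no path followed from it at a DFT level. Bond orders (Wiberg, IAO basis) and IAO charges are ours, at B3LYP-D3(BJ)/def2-SVP on the set's geometries.

The geometry of the four-membered ring comes up for inspection at the carbon-carbon bond that has to go. The optimised saddle point has C4-C1 at 2.23 Å at the transition state. On this distance, the forecast of 1.95 Å for C4-C1 came out 0.28 Å too short. Next is the bond from the vinyl carbon to oxygen, and here the structure shows C3-O6 at 1.56 Å. The forecast of 2.00 Å for C3-O6 came out 0.44 Å too long. The new bond to oxygen stands beside it with C4-O6 at 1.57 Å.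

The bond orders describe the same picture in another currency. Across the ring one finds a C4-C1 bond order of 0.28 and a C3-O6 bond order of 0.69. The bond between the two departing carbons shows a C3-C1 bond order of 2.11. On how far each breaking bond has changed: C4-C1 has made 72% of its change in bond order, and C3-O6 has made 33% of its change in bond order. At the transition state, C4-C1 is further along than C3-O6. For the forming bond, C4-O6 has made 64% of its change in bond order at the transition state. Over the whole ring, on average the three forming and breaking bonds stand at 56% of their change in bond order. As to where the saddle point lies between the two sides, the blind forecast that the transition state would be late does not hold: the saddle point is central.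

That leaves the energies. For the step as a whole the calculation gives a 32.5 kcal/mol reaction energy. Putting the two-carbon fragment back into the imidate meets a reverse barrier of 59.5 kcal/mol above the separate products. In the forward direction the computed result is a barrier above the reactant that comes to 92.0 kcal/mol. Set against that figure, the blind forecast of 95.0 kcal/mol for the barrier came out 3.0 kcal/mol too high.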